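`[H]/N=[C:6](/C[O:7][CH:3]=O)[N:4]=C`

Look at the ring in which everything happens: at the saddle point the reacting atoms C3, N4, C6 and O7 form a ring of four atoms. Here is the whole step with its labels: `[H]/N=[C:6](/C[O:7][CH:3]=O)[N:4]=C>>[H]/N=[C:6]1/C[O:7]1.C=[N:4][CH:3]=O`. Let us read it from the drawing. In the reactant `[H]/N=[C:6](/C[O:7][CH:3]=O)[N:4]=C`, C6 carries the nitrogen N4, and through a methylene group it is linked to the oxygen O7, which in turn holds the formyl carbon C3. What has to change? C3-O7 breaks and C6-N4 breaks, while C3-N4 forms and C6-O7 forms. You can see what that does to the skeleton. The formyl group passes from oxygen to nitrogen and leaves as `C=NC=O`. O7 is now bonded to C6 as well as to the methylene carbon, so a three-membered ring closes in `[H]/N=C1/CO1`.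

Now the questions. How high is the barrier for this four-atom exchange? How much does that number move when the level of theory is changed while the geometries are kept? And what does the reaction energy do under the same change?

Before any energy you need the convention: barriers are counted from the minimum at the reactant end of the path; unless something else is named they are given in electronic energy, in the gas phase, at B3LYP-D3(BJ)/def2-SVP.

So how high is it? You can take all four levels in one go: on the geometries optimised at B3LYP-D3(BJ)/def2-SVP, the saddle point's and those of the minima on both sides, the barrier in electronic energy above the minimum at the reactant end of the path in the gas phase comes to 76.2 kcal/mol at B3LYP-D3(BJ)/def2-SVP, 76.7 kcal/mol at B3LYP/def2-SVP, 76.9 kcal/mol at M06-2X/def2-TZVP and 76.7 kcal/mol at ωB97M-V/def2-TZVP.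

Next come the reaction energies, in the same order of levels. The geometry's own level gives a 40.5 kcal/mol reaction energy in electronic energy between the minima at the two ends of the path at B3LYP-D3(BJ)/def2-SVP in the gas phase. A single point then yields a 38.7 kcal/mol reaction energy in electronic energy between the minima at the two ends of the path at B3LYP/def2-SVP//B3LYP-D3(BJ)/def2-SVP in the gas phase. The third entry is a 39.6 kcal/mol reaction energy in electronic energy between the minima at the two ends of the path at M06-2X/def2-TZVP//B3LYP-D3(BJ)/def2-SVP in the gas phase. The fourth is a 39.4 kcal/mol reaction energy in electronic energy between the minima at the two ends of the path at ωB97M-V/def2-TZVP//B3LYP-D3(BJ)/def2-SVP in the gas phase.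

What remains? The shifts of the barrier against the geometry's own level. To start, going from B3LYP-D3(BJ)/def2-SVP to B3LYP/def2-SVP//B3LYP-D3(BJ)/def2-SVP, in electronic energy in the gas phase, moves the barrier, counted from the minimum at the reactant end of the path, by 0.5 kcal/mol, which counts as about the same. Then going from B3LYP-D3(BJ)/def2-SVP to M06-2X/def2-TZVP//B3LYP-D3(BJ)/def2-SVP, in electronic energy in the gas phase, moves the barrier, counted from the minimum at the reactant end of the path, by 0.7 kcal/mol, which counts as about the same. Finally, going from B3LYP-D3(BJ)/def2-SVP to ωB97M-V/def2-TZVP//B3LYP-D3(BJ)/def2-SVP, in electronic energy in the gas phase, moves the barrier, counted from the minimum at the reactant end of the path, by 0.5 kcal/mol, which counts as about the same.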